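How do the bonds change in `CC[C:2]#[N+:4][CH2-:5].C/[CH:9]=[N:6]/C>>CC[C:2]1=[N:4][CH2:5][N:6](C)[C@@H:9]1C`, and how high is the barrier of this step?

Two bonds have to be made, C2-C9 and C5-N6, while the drawing marks none for breaking. The step drawn here, read from left to right, is a 1,3-dipolar cycloaddition of a nitrile ylide to an imine. The ylide is a chain of three atoms: C2 bears an ethyl group and a triple bond to N4, N4 has the formal positive charge, and C5, joined to N4, is a methylene end with the formal negative charge. The imine has a double bond between C9, which bears a methyl group and one hydrogen, and N6, which bears a methyl group. C2-C9 joins the carbon end of the ylide to the imine carbon, C5-N6 closes a five-membered ring, and C9-N6 drops to a single bond. The carbon-nitrogen triple bond at C2 becomes a double bond in the neutral product, where C9 is drawn as a stereocentre.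

Nothing was optimised in a solvent model: the gas-phase geometries are kept, and the energy in such a model is computed on them as they are; each barrier stands above the separated molecules; the barriers told here are electronic energies, all at B3LYP-D3(BJ)/def2-SVP. This step has a barrier of 4.5 kcal/mol in the gas phase and one of 5.4 kcal/mol in a conductor-like polarizable continuum model of toluene: the change of medium shifts the barrier by +0.9 kcal/mol. Looking at all 31 counted steps of this class, the median shift of the barrier is +0.9 kcal/mol; eight of ten lie between +0.4 kcal/mol and +1.6 kcal/mol; this step belongs to those counted and lies within that span. For a further step that belongs to this class, add 0.9 kcal/mol to its barrier in the gas phase to estimate the one in the conductor-like model of toluene; that estimate has a margin of 0.7 kcal/mol, the span's greatest distance from the median; the margin tells how well the one medium's barrier can stand in for the other's, nothing on the continuum model's accuracy; with 0.7 kcal/mol of margin on 0.9 kcal/mol, eight cases of ten share the sign of the shift, while its size runs from +0.4 kcal/mol to +1.6 kcal/mol: which way is settled, how far is not. For the step at hand, 4.5 kcal/mol plus 0.9 kcal/mol gives 5.4 kcal/mol, the very value computed in the conductor-like model of toluene, to the tenth; without the 0.9 kcal/mol of the rule the gap is 0.9 kcal/mol.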